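`C/[N+:2]([CH2-:7])=[CH:9]/[C:4](C)=O.CC[C:3]#[C:1]C`

One group separates these two reactions: the substituent on C9 is an acetyl group in the acetyl member and an ethyl group in the ethyl member. The acetyl member is drawn as `C/[N+:2]([CH2-:7])=[CH:9]/[C:4](C)=O.CC[C:3]#[C:1]C>>CC[C:3]1=[C:1](C)[CH2:7][N:2](C)[C@H:9]1[C:4](C)=O`, and the ethyl member as `CC/[CH:9]=[N+:2](/C)[CH2-:7].CC[C:3]#[C:1]C>>CC[C@@H:9]1[N:2](C)[CH2:7][C:1](C)=[C:3]1CC`. Everything else stays as it was, including the partner `CC#CCC`.

Reading the drawings, C7 bears the formal negative charge, N2 the formal positive charge, and C9 is doubly bonded to N2. Two bonds form, C9-C3 and C7-C1, and a ring of five atoms closes, with a neutral nitrogen in it. C3-C1, drawn triple in the partner, is drawn double in the ring, and N2-C9 drops from a double to a single bond. The varied group therefore stands directly on an atom that gains a bond, and C7, the other carbon that gains one, is joined to that atom through N2.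

This leaves several questions open. How high is the barrier in each member? Does the exchange show at C9-C3, the bond on the carbon that carries the group, or at C7-C1, at the other end of the atoms C7, N2 and C9? Where does each reaction end?

For the energies, the level is ωB97M-V/def2-TZVP//B3LYP-D3(BJ)/def2-SVP in the gas phase, the energies are given in electronic energy and a barrier is counted from the separated molecules, unless something else is named. On the barrier, going from the acetyl member to the ethyl member lowers the barrier in electronic energy above the separated molecules at ωB97M-V/def2-TZVP//B3LYP-D3(BJ)/def2-SVP in the gas phase by 4.2 kcal/mol, from 9.2 kcal/mol to 5.0 kcal/mol.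

Now to the transition states themselves, and for following their bonds, by bond order is meant the Wiberg bond order in the IAO basis, at B3LYP-D3(BJ)/def2-SVP. The transition state is early in both members.

The carbon that carries the group comes up for inspection at once. What has happened at C9? In the optimised structures, C9-C3 at the transition state of the acetyl member, 2.55 Å, is longer than that bond at the transition state of the ethyl member, 2.47 Å. As for bond order, the share of its change in bond order that C9-C3 has made at the transition state of the acetyl member, 20%, and that at the transition state of the ethyl member, 20%, are about the same.

The question then passes to the other new bond, C7-C1, whose carbon C7 carries no varied group. The computed distances show that C7-C1 at the transition state of the acetyl member, 2.24 Å, is shorter than that bond at the transition state of the ethyl member, 2.49 Å. Its bond order gives a second view, in which the share of its change in bond order that C7-C1 has made at the transition state of the acetyl member, 30%, is larger than that at the transition state of the ethyl member, 21%.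

How do the two new bonds stand against each other inside a single structure? For the acetyl group on C9, C9-C3 at the transition state of the acetyl member, 2.55 Å, is longer than C7-C1, 2.24 Å. With the ethyl group on C9, C9-C3 at the transition state of the ethyl member, 2.47 Å, and C7-C1, 2.49 Å, are about the same, and at the transition state of the ethyl member, C7-C1 and C9-C3 are about equally far along.

Both paths end in the ring, `CCC1=C(C)CN(C)[C@H]1C(C)=O` for the acetyl member and `CCC1=C(C)CN(C)[C@H]1CC` for the ethyl member. How do the two ends compare? Here the calculation finds that the reaction energy in electronic energy between the separate, relaxed molecules of the two sides at ωB97M-V/def2-TZVP//B3LYP-D3(BJ)/def2-SVP in the gas phase for the acetyl member, -70.3 kcal/mol, is higher than that for the ethyl member, -84.3 kcal/mol.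

The pair can also be viewed at a second level, where the barrier in electronic energy above the separated molecules at B3LYP-D3(BJ)/def2-SVP in the gas phase for the acetyl member, 5.7 kcal/mol, is higher than that for the ethyl member, 1.9 kcal/mol.

Does the C7-C1 distance at the transition state go along with the barrier in this pair?

In this pair the lower barrier in electronic energy above the separated molecules at ωB97M-V/def2-TZVP//B3LYP-D3(BJ)/def2-SVP in the gas phase goes with the longer C7-C1 distance at the transition state.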